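In `C(C[CH:9]=[CH2:8])C/[CH:7]=[CH:5]/[C:1](C1CC1)=[CH2:6]>>C1C[C@H:9]2[CH2:8][CH2:6][C:1](C3CC3)=[CH:5][C@H:7]2C1`, two bonds have to be made, C7-C9 and C6-C8, and no bond is lost outright as drawn. The double bonds give way instead: C1-C6 drops to a single bond, C7-C5 drops to a single bond and C9-C8 drops to a single bond, while C5-C1 rises to a double bond. As drawn, from left to right, this step is an intramolecular Diels-Alder reaction.

In the reactant, C1-C6 and C7-C5 are double bonds joined through C5-C1, and a cyclopropyl group stands on C1. A tether of three methylene groups runs from C7 to C9, and C9 carries the terminal alkene. In the product, a six-membered ring made of C1, C5, C7, C9, C8 and C6 shares the C7-C9 bond with a five-membered ring, and the cyclopropyl group remains on C1.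

The saddle point discussed here is cis. It and the minima on both sides were optimised at B3LYP-D3(BJ)/def2-SVP in the gas phase, and every other level in this case is a single point on those geometries. What this case offers, then, is one saddle point seen at three levels. How high is the barrier at the level of the geometry? How far does the number differ at B3LYP/6-31G(d), and how far at PBE0-D3(BJ)/def2-TZVP?

What follows is electronic energy at B3LYP-D3(BJ)/def2-SVP in the gas phase, with each barrier counted from the reactant at its lowest located minimum, wherever nothing else is named. The shifts come first. With B3LYP-D3(BJ)/def2-SVP as the reference, B3LYP/6-31G(d)//B3LYP-D3(BJ)/def2-SVP gives a barrier, counted from the reactant at its lowest located minimum, that is 6.0 kcal/mol higher, in electronic energy in the gas phase. Turning to the third level, with B3LYP-D3(BJ)/def2-SVP as the reference, PBE0-D3(BJ)/def2-TZVP//B3LYP-D3(BJ)/def2-SVP moves the barrier, counted from the reactant at its lowest located minimum, by no more than 0.1 kcal/mol, in electronic energy in the gas phase: the two values count as about the same.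

Now the barriers themselves: keeping the structures of the saddle point and of the minima on both sides as B3LYP-D3(BJ)/def2-SVP gave them, the barrier in electronic energy above the reactant at its lowest located minimum in the gas phase is 22.1 kcal/mol at B3LYP-D3(BJ)/def2-SVP, 28.1 kcal/mol at B3LYP/6-31G(d) and 22.0 kcal/mol at PBE0-D3(BJ)/def2-TZVP.

The remaining question concerns the whole step, from the reactant to the bicyclic product. At the level of the geometry, the calculation arrives at a reaction energy of -36.0 kcal/mol at B3LYP-D3(BJ)/def2-SVP in the gas phase, in electronic energy, between the reactant and the product, each at its lowest located minimum. The second value is a reaction energy of -32.0 kcal/mol at B3LYP/6-31G(d)//B3LYP-D3(BJ)/def2-SVP in the gas phase, in electronic energy, between the reactant and the product, each at its lowest located minimum. The third value is a reaction energy of -41.6 kcal/mol at PBE0-D3(BJ)/def2-TZVP//B3LYP-D3(BJ)/def2-SVP in the gas phase, in electronic energy, between the reactant and the product, each at its lowest located minimum.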